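`FC(F)(F)/[CH:1]=[CH:7]/[O:2][CH2:5][C:3]#[CH:6]>>FC(F)(F)[C@H:1]([CH:6]=[C:3]=[CH2:5])[CH:7]=[O:2]`

`c1ccc(O/[CH:1]=[CH:7]/[O:2][CH2:5][C:3]#[CH:6])cc1>>c1ccc(O[C@@H:1]([CH:6]=[C:3]=[CH2:5])[CH:7]=[O:2])cc1`

Each of the two reactions drawn here, read from left to right, is a propargyl Claisen-type [3,3]-sigmatropic rearrangement to an allene.

The single change between the two structures is the group on C1: the trifluoromethyl member carries a trifluoromethyl group there, and the phenoxy member carries a phenoxy group, attached through its own oxygen atom. The rest of the two reactants is the same. Each reactant is an ether in which O2 joins a propargyl unit to an alkene: C1 is double-bonded to C7, C7 bears O2, and O2 is bonded to the methylene carbon C5. C5 is bonded to C3, which forms a triple bond to the terminal carbon C6. In both reactions, C1-C6 forms and O2-C5 breaks. C1, C7, O2, C5, C3 and C6 make up a ring of six reacting atoms at the transition state. C1-C7 drops to a single bond, C7-O2 rises to a double bond, and C5-C3 rises to a double bond, while C3-C6 is drawn as a double bond in the product. The changed group sits directly on C1, an atom that gains a bond. Each product is an aldehyde with C7 as its carbonyl carbon and O2 as its carbonyl oxygen, and C6, C3 and C5 form an allene. C1 bears a hydrogen atom, the changed group, C7 and C6.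

No lower barrier is named where the two lie within 1.0 kcal/mol; the zero of both barriers is the reactant at its lowest located minimum; each structure is the one optimised at B3LYP-D3(BJ)/def2-SVP, whatever the level of its energy; all barriers here are electronic energies in the gas phase.

At B3LYP-D3(BJ)/def2-SVP the barrier is 28.1 kcal/mol for the trifluoromethyl member and 24.0 kcal/mol for the phenoxy member: the two lie 4.1 kcal/mol apart, and the phenoxy member has the lower barrier.

At B3LYP-D3(BJ)/def2-TZVP the calculation gives 27.8 kcal/mol for the trifluoromethyl member and 22.5 kcal/mol for the phenoxy member: the phenoxy member has the lower one, by 5.3 kcal/mol.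

Set against B3LYP-D3(BJ)/def2-SVP, B3LYP-D3(BJ)/def2-TZVP moves the trifluoromethyl member's barrier by -0.3 kcal/mol and the phenoxy member's by -1.5 kcal/mol; the phenoxy member's barrier less the trifluoromethyl member's makes a gap of -4.1 kcal/mol before the change and of -5.3 kcal/mol after, a move of 1.2 kcal/mol.

Across 79 counted pairs of 54 reactions in this class, the sizes of the moves have these medians: 1.2 kcal/mol for a barrier, 0.3 kcal/mol for a gap; for eight of ten gaps the move is 0.4 kcal/mol or less; counted over the 64 pairs whose gap is called at B3LYP-D3(BJ)/def2-SVP: the same order at B3LYP-D3(BJ)/def2-TZVP in 64, the other order in none, too close to call in none; the count holds this pair too.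

With a further pair of the class in view, what the gap is at B3LYP-D3(BJ)/def2-SVP serves as the estimate at B3LYP-D3(BJ)/def2-TZVP, and 0.4 kcal/mol is what eight of ten keep within; the barriers themselves move at least twice as far: 1.2 kcal/mol in the median against 0.3 kcal/mol; how true either level is lies outside these numbers.

Worked on this pair: a move of 1.2 kcal/mol, beyond the 0.4 kcal/mol that eight of ten keep; the order of the two holds, with the phenoxy member the lower at B3LYP-D3(BJ)/def2-SVP as at B3LYP-D3(BJ)/def2-TZVP.

How often such an estimate holds was counted on some computed cases of the class; for further cases it may hold less often.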